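`[CH:3]#[N+:9][S-:1].COC[CH:6]=[C:2](C)C`

The reactant end of the path holds two partners, and at this end neither C3-C6 nor S1-C2 exists yet. One partner is `[CH:3]#[N+:9][S-:1]`. Its C3 carries a hydrogen and is triply bonded to N9; N9 bears the formal positive charge, and S1, bonded to N9, bears the formal negative charge. The other partner is `COC[CH:6]=[C:2](C)C`, whose double bond joins C6 and C2. C2 carries two methyl groups. C6 carries one hydrogen and a methoxymethyl group, that is, a methylene joined to an oxygen that bears a methyl.

The right-hand side is drawn as `COC[C@H:6]1[CH:3]=[N:9][S:1][C:2]1(C)C`, a five-membered ring of C6, C3, N9, S1 and C2. In this ring C3 keeps its hydrogen and is doubly bonded to N9, S1 is bonded to N9 and to C2, and the ring carries no formal charge. The methoxymethyl group stays on C6, and both methyl groups stay on C2. The step drawn here, read from left to right, is a 1,3-dipolar cycloaddition of a nitrile sulfide to an alkene.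

Reading the two sides against each other, two bonds form: C3-C6 and S1-C2. C6-C2 drops to a single bond. C3-N9, drawn triple on the left, is drawn double in the ring. What the drawing leaves open lies between its two ends. Energies are given in electronic energy at B3LYP-D3(BJ)/def2-SVP in the gas phase, unless something else is named, and a barrier is counted from the complex of the two partners. The bond orders are of Wiberg's kind, in the IAO basis.

Where on the way does the transition state lie? The transition state lies at 26% of the stretch of the path in which the bonds change. How far have the two forming bonds come there? The two forming bonds have made 26% of their change in bond order at the transition state, on average: by that measure (under 40% early, over 60% late) it is early; where it lies on the way, in per cent of the stretch, is another measure. The atoms to look at there are C3 and C6, and S1 and C2. At 26% of the stretch of the path in which the bonds change the electronic energy at B3LYP-D3(BJ)/def2-SVP in the gas phase is 16.6 kcal/mol above the complex of the two partners, with C3-C6 at 2.18 Å (bond order 0.30), S1-C2 at 2.93 Å (0.21).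

How high is the climb to the transition state? The climb comes out as a 16.6 kcal/mol barrier in electronic energy above the complex of the two partners at B3LYP-D3(BJ)/def2-SVP in the gas phase, set beside a 19.0 kcal/mol barrier in electronic energy above the complex of the two partners at ωB97M-V/def2-TZVP//B3LYP-D3(BJ)/def2-SVP in the gas phase. The path runs in one stage.

What stands between C3 and C6, and between S1 and C2, once the transition state lies behind? At 76% of the stretch of the path in which the bonds change the electronic energy at B3LYP-D3(BJ)/def2-SVP in the gas phase is 10.0 kcal/mol below the complex of the two partners, with C3-C6 at 1.55 Å (bond order 0.94), S1-C2 at 2.45 Å (0.70). At 76% of that stretch the path is not yet at its end: the energy there lies 22.7 kcal/mol above the minimum at the product end of the path. The calculation gives for the step a reaction energy of -32.7 kcal/mol in electronic energy between the minima at the two ends of the path at B3LYP-D3(BJ)/def2-SVP in the gas phase. On the same geometries the more reliable ωB97M-V/def2-TZVP gives this step a reaction energy of -42.9 kcal/mol.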